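Two bonds have to be made in `[CH:3]#[N+:4][NH-:8].COC(OC)/[CH:5]=[CH:1]\C>>COC(OC)[C@@H:5]1[CH:3]=[N:4][NH:8][C@@H:1]1C`: C3-C5 and N8-C1. C3 is the carbon end of the chain of C3, N4 and N8, and N8 is its nitrogen end, which carries a hydrogen and the formal negative charge; N4 carries the formal positive charge. C5 and C1 are the two carbons of the alkene: C5 bears the dimethoxymethyl group and C1 the methyl group. C5-C1 drops to a single bond, and C3-N4 is drawn triple on the left and double on the right. The product holds a five-membered ring of C1, C5, C3, N4 and N8. The step drawn here, read from left to right, is a 1,3-dipolar cycloaddition of a nitrile imine to an alkene. At the saddle point the reacting atoms form a ring of five atoms. That saddle point and the minima on both sides were optimised at B3LYP-D3(BJ)/def2-SVP, and every other level in this account is a single-point energy on those structures. How high is the barrier, what is the reaction energy, and how far do these numbers differ from level to level?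

For the energies that come next, the level is B3LYP-D3(BJ)/def2-SVP in the gas phase, the energies are given in electronic energy and a barrier is counted from the separated molecules, unless something else is named. The calculation arrives at a barrier that comes to 3.7 kcal/mol above the separated molecules, in electronic energy at B3LYP-D3(BJ)/def2-SVP in the gas phase. The step as a whole has a reaction energy that comes to -63.7 kcal/mol between the separate, relaxed molecules of the two sides, in electronic energy at B3LYP-D3(BJ)/def2-SVP in the gas phase.

What happens when the functional is exchanged and the basis set kept? This choice yields a barrier that comes to 3.4 kcal/mol above the separated molecules, in electronic energy at PBE0-D3(BJ)/def2-SVP//B3LYP-D3(BJ)/def2-SVP in the gas phase. Beside it stands a reaction energy that comes to -72.7 kcal/mol between the separate, relaxed molecules of the two sides, in electronic energy at PBE0-D3(BJ)/def2-SVP//B3LYP-D3(BJ)/def2-SVP in the gas phase. From B3LYP-D3(BJ)/def2-SVP to PBE0-D3(BJ)/def2-SVP//B3LYP-D3(BJ)/def2-SVP the barrier, counted from the separated molecules, moves by 0.3 kcal/mol: the two values count as about the same; both barriers are in electronic energy in the gas phase.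

The same functional is now paired with another basis set, and the step then shows a barrier that comes to 5.3 kcal/mol above the separated molecules, in electronic energy at PBE0-D3(BJ)/def2-TZVP//B3LYP-D3(BJ)/def2-SVP in the gas phase. For the two sides this pairing returns a reaction energy that comes to -67.8 kcal/mol between the separate, relaxed molecules of the two sides, in electronic energy at PBE0-D3(BJ)/def2-TZVP//B3LYP-D3(BJ)/def2-SVP in the gas phase. From B3LYP-D3(BJ)/def2-SVP to PBE0-D3(BJ)/def2-TZVP//B3LYP-D3(BJ)/def2-SVP the barrier, counted from the separated molecules, rises by 1.6 kcal/mol; both barriers are in electronic energy in the gas phase.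

A third functional on that basis set comes next, with a barrier that comes to 6.8 kcal/mol above the separated molecules, in electronic energy at ωB97M-V/def2-TZVP//B3LYP-D3(BJ)/def2-SVP in the gas phase. Its counterpart for the two sides is a reaction energy that comes to -69.0 kcal/mol between the separate, relaxed molecules of the two sides, in electronic energy at ωB97M-V/def2-TZVP//B3LYP-D3(BJ)/def2-SVP in the gas phase. From B3LYP-D3(BJ)/def2-SVP to ωB97M-V/def2-TZVP//B3LYP-D3(BJ)/def2-SVP the barrier, counted from the separated molecules, rises by 3.1 kcal/mol; both barriers are in electronic energy in the gas phase.

The remaining level differs from the others in functional and basis set at once. It assigns the step a barrier that comes to 6.9 kcal/mol above the separated molecules, in electronic energy at ωB97X-D/6-311+G(d,p)//B3LYP-D3(BJ)/def2-SVP in the gas phase. The two sides are separated by a reaction energy that comes to -69.2 kcal/mol between the separate, relaxed molecules of the two sides, in electronic energy at ωB97X-D/6-311+G(d,p)//B3LYP-D3(BJ)/def2-SVP in the gas phase. From B3LYP-D3(BJ)/def2-SVP to ωB97X-D/6-311+G(d,p)//B3LYP-D3(BJ)/def2-SVP the barrier, counted from the separated molecules, rises by 3.2 kcal/mol; both barriers are in electronic energy in the gas phase.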